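Let us start with what stands on the board. `c1cc(-c2ccncc2)cc([C:1]2=[CH:10][C:2](=[O:4])[C:7](=[O:8])[O:6]2)c1>>c1cc(-c2ccncc2)cc([C:1]([CH:10]=[C:2]=[O:4])=[O:6])c1.[C-:7]#[O+:8]` The ring has five atoms: C1, C10, C2, C7 and O6. C1 carries the aryl ring with its pyridyl group, and C10 carries one hydrogen. C2 carries the carbonyl oxygen O4, and C7, set between C2 and O6, carries the carbonyl oxygen O8. The step drawn here, read from left to right, is a loss of carbon monoxide from a furan-2,3-dione to an alpha-oxoketene.

We can follow the electrons on the drawing. Two bonds break, O6-C7 and C7-C2, and C7 leaves with O8 as carbon monoxide. O6-C1 rises to a double bond, C10-C1 drops to a single bond, C2-C10 rises to a double bond, and C7-O8 rises to a triple bond.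

What would someone predict from the drawing alone? The forecaster reasoned that the bond between the carbonyl carbons C7 and C2 would be weak. It expected the ketene to gain from conjugation with the adjacent aryl ketone. The forecaster expected carbon monoxide to be an excellent sink. The forecaster reasoned that two sigma bonds would be traded for a strong triple bond and a ketene double bond. It argued that the loss of cyclic conjugation would leave the products uphill of the reactant.

Now we need energies, and energies are given in electronic energy at ωB97M-V/def2-TZVP//B3LYP-D3(BJ)/def2-SVP in the gas phase, unless something else is named, and a barrier is counted from the reactant at its lowest located minimum. For the climb to the saddle point, the calculation gives a barrier in electronic energy above the reactant at its lowest located minimum at ωB97M-V/def2-TZVP//B3LYP-D3(BJ)/def2-SVP in the gas phase that comes to 27.9 kcal/mol. The blind forecast of 29.0 kcal/mol for the barrier in electronic energy above the reactant at its lowest located minimum at ωB97M-V/def2-TZVP//B3LYP-D3(BJ)/def2-SVP in the gas phase came out 1.1 kcal/mol too high, which counts as a hit.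

We now go through the kinds of energy. The zero-point term brings us to a barrier in electronic energy with zero-point energy above the reactant at its lowest located minimum at ωB97M-V/def2-TZVP//B3LYP-D3(BJ)/def2-SVP in the gas phase that comes to 25.2 kcal/mol. The enthalpy of activation is the difference in enthalpy between the saddle point and the reactant, the heat taken up at constant pressure in reaching the saddle point. Here we write a barrier in enthalpy above the reactant at its lowest located minimum at ωB97M-V/def2-TZVP//B3LYP-D3(BJ)/def2-SVP in the gas phase that comes to 25.9 kcal/mol. Free energy comes next, as a barrier in free energy (harmonic, 1 atm) above the reactant at its lowest located minimum at ωB97M-V/def2-TZVP//B3LYP-D3(BJ)/def2-SVP in the gas phase that comes to 23.8 kcal/mol. With the other standard state we have a barrier in free energy (harmonic, 1 M) above the reactant at its lowest located minimum at ωB97M-V/def2-TZVP//B3LYP-D3(BJ)/def2-SVP in the gas phase that comes to 23.8 kcal/mol. The low modes give a barrier in free energy (low modes after Grimme, 1 atm) above the reactant at its lowest located minimum at ωB97M-V/def2-TZVP//B3LYP-D3(BJ)/def2-SVP in the gas phase that comes to 24.2 kcal/mol. Their standard-state partner is a barrier in free energy (low modes after Grimme, 1 M) above the reactant at its lowest located minimum at ωB97M-V/def2-TZVP//B3LYP-D3(BJ)/def2-SVP in the gas phase that comes to 24.2 kcal/mol.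

Now we hold the geometries still and vary the method. Keeping the structures of the saddle point and of the minima on both sides as B3LYP-D3(BJ)/def2-SVP gave them, the barrier in electronic energy above the reactant at its lowest located minimum in the gas phase is 28.1 kcal/mol at B3LYP-D3(BJ)/def2-SVP, 27.2 kcal/mol at B3LYP-D3(BJ)/6-31G(d), 30.7 kcal/mol at M06-2X/6-31G(d), 32.2 kcal/mol at PBE0-D3(BJ)/def2-TZVP and 27.9 kcal/mol at ωB97M-V/def2-TZVP. We take these one at a time. In electronic energy in the gas phase, the change from B3LYP-D3(BJ)/def2-SVP to B3LYP-D3(BJ)/6-31G(d)//B3LYP-D3(BJ)/def2-SVP moves the barrier, counted from the reactant at its lowest located minimum, by 0.9 kcal/mol, which counts as about the same. Next, in electronic energy in the gas phase, the change from B3LYP-D3(BJ)/def2-SVP to M06-2X/6-31G(d)//B3LYP-D3(BJ)/def2-SVP raises the barrier, counted from the reactant at its lowest located minimum, by 2.6 kcal/mol. Then, in electronic energy in the gas phase, the change from B3LYP-D3(BJ)/def2-SVP to PBE0-D3(BJ)/def2-TZVP//B3LYP-D3(BJ)/def2-SVP raises the barrier, counted from the reactant at its lowest located minimum, by 4.1 kcal/mol.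

Solvent goes on the board last. Going from the gas phase to a conductor-like polarizable continuum model of toluene at B3LYP-D3(BJ)/def2-SVP, in electronic energy, raises the barrier, counted from the reactant at its lowest located minimum, by 1.9 kcal/mol, while going from the gas phase to the SMD (solvation model based on density) continuum model of toluene at B3LYP-D3(BJ)/def2-SVP, in electronic energy, raises the barrier, counted from the reactant at its lowest located minimum, by 3.0 kcal/mol. Going from the gas phase to a conductor-like polarizable continuum model of acetonitrile at B3LYP-D3(BJ)/def2-SVP, in electronic energy, raises the barrier, counted from the reactant at its lowest located minimum, by 3.5 kcal/mol, while going from the gas phase to the SMD (solvation model based on density) continuum model of acetonitrile at B3LYP-D3(BJ)/def2-SVP, in electronic energy, raises the barrier, counted from the reactant at its lowest located minimum, by 4.8 kcal/mol.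

Where does the step lead? The path ends with a 12.0 kcal/mol reaction energy in electronic energy between the minima at the two ends of the path at ωB97M-V/def2-TZVP//B3LYP-D3(BJ)/def2-SVP in the gas phase. We also have an 18.8 kcal/mol reaction energy in electronic energy between the minima at the two ends of the path at B3LYP-D3(BJ)/def2-SVP in the gas phase. The board closes with a 14.0 kcal/mol reaction energy in electronic energy between the separate, relaxed molecules of the two sides at ωB97M-V/def2-TZVP//B3LYP-D3(BJ)/def2-SVP in the gas phase. The blind forecast of 10.0 kcal/mol for the reaction energy in electronic energy between the separate, relaxed molecules of the two sides at ωB97M-V/def2-TZVP//B3LYP-D3(BJ)/def2-SVP in the gas phase came out 4.0 kcal/mol too low.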